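`Brc1ccc([CH2:9][OH:4])cc1.COC[C:5](C)=[O:2]`

What sits on the reacting atoms? C9 carries the hydroxyl oxygen O4, the hydrogen H9, a second hydrogen and a benzene ring with bromine at the opposite position. H4 sits on O4. C5 is the carbonyl carbon, double-bonded to O2, and it carries a methyl group and a methoxymethyl group. I write the step down.

`Brc1ccc([CH2:9][OH:4])cc1.COC[C:5](C)=[O:2]>>Brc1ccc([CH:9]=[O:4])cc1.COC[C@@H:5](C)[OH:2]`

H9 must leave C9 for C5. H4 must leave O4 for O2. So two bonds form, H9-C5 and H4-O2, and two break, H9-C9 and O4-H4. C9-O4 rises to a double bond and C5-O2 drops to a single bond.

As drawn, from left to right, this step is an uncatalysed transfer of two hydrogens from an alcohol to a carbonyl group.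

The forecaster reasoned that a hydride would have to pass between two neutral partners with no metal to help. It thought the ring on C9 and the methoxymethyl group on C5 would help only a little. It judged that neither effect would lower the barrier much. The forecaster reasoned that the overall change would be close to thermoneutral. That should give a central transition state. It reasoned that the carbon-hydrogen bond at C9 would be the weaker one. It expected H9-C9 to change ahead of H9-C5. The forecaster thought the transfer of H4 to O2 would be easier and would precede the transfer of H9. It concluded that the path would run in two stages.

Now the calculation. The charges are IAO charges and the bond orders are of Wiberg's kind, in the IAO basis. Unless something else is named, an energy here is an electronic energy at B3LYP-D3(BJ)/def2-SVP in the gas phase and a barrier is counted from the complex of the two partners. I follow H9 and H4 from the reactant end.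

Where does the transition state lie? The transition state is reached at 42% of the stretch of the path in which the bonds change. For the two moving atoms H9 and H4, the point at 42% of the stretch of the path in which the bonds change has an electronic energy at B3LYP-D3(BJ)/def2-SVP in the gas phase of 30.0 kcal/mol above the complex of the two partners, with 1.34 Å for H9-C5 (bond order 0.44), 1.19 Å for H4-O2 (0.44), 1.34 Å for H9-C9 (0.47), 1.20 Å for O4-H4 (0.44). How evenly do the four bonds stand there? At the transition state, H9-C5, H4-O2, H9-C9 and O4-H4 are about equally far along.

How high is this point? In the calculation I find a barrier of 36.1 kcal/mol above the complex of the two partners, in electronic energy at ωB97M-V/def2-TZVP//B3LYP-D3(BJ)/def2-SVP in the gas phase. I set beside it a barrier of 30.0 kcal/mol above the complex of the two partners, in electronic energy at B3LYP-D3(BJ)/def2-SVP in the gas phase. The blind forecast of 38.0 kcal/mol for the barrier in electronic energy above the complex of the two partners at B3LYP-D3(BJ)/def2-SVP in the gas phase turned out 8.0 kcal/mol too high.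

As for position, the blind forecast that the transition state would be central holds: the four forming and breaking bonds have made 49% of their change in bond order at the transition state, on average: by that measure (under 40% early, over 60% late) it is central; where it lies on the way, in per cent of the stretch, is another measure.

Do the bonds change together or one after the other? Along the path H4-O2 and H9-C5 change together. Along the path H9-C9 and O4-H4 change together. The pair H9-C9 and H9-C5 comes next. The blind forecast that H9-C9 would change before H9-C5 along the path stays open: the calculation does not settle it. I turn to the shape: the forecast that the path would run in two stages does not hold: along the path the bonds change in one stage.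

Back to H9-C5 and H4-O2: the point at 95% of the stretch of the path in which the bonds change has an electronic energy at B3LYP-D3(BJ)/def2-SVP in the gas phase of 11.0 kcal/mol above the complex of the two partners, with 1.10 Å for H9-C5 (bond order 0.86), 0.98 Å for H4-O2 (0.79), 1.85 Å for H9-C9 (0.06), 1.75 Å for O4-H4 (0.08). The path goes on beyond the point at 95% of that stretch: the energy there is still 7.1 kcal/mol above the minimum at the product end of the path. The calculation gives a reaction energy that comes to 3.9 kcal/mol between the minima at the two ends of the path, in electronic energy at B3LYP-D3(BJ)/def2-SVP in the gas phase.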